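`Fc1ccc([N:6]=[N+:5]=[N-:1])cc1.COC(=O)OC[C:4]#[CH:9]`

The azide carries a para-fluorophenyl ring on N6, so the nitrogen that takes up the new bond to C4 is the one attached to the aryl carbon. N5 stands in the middle of the azide chain, and N1 is its free end. On the alkyne side, C4 bears a methylene group linked through oxygen to a methyl carbonate, while C9 is the terminal carbon and bears a hydrogen. The whole step is `Fc1ccc([N:6]=[N+:5]=[N-:1])cc1.COC(=O)OC[C:4]#[CH:9]>>COC(=O)OC[c:4]1[n:6](-c2ccc(F)cc2)[n:5][n:1][cH:9]1`. As drawn, from left to right, this step is a 1,3-dipolar cycloaddition of an azide to an alkyne. Two bonds form, N6-C4 and N1-C9, and they close a five-membered ring of C4, N6, N5, N1 and C9.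

What has to be known before anyone quotes a barrier? The structures come first: the saddle point and the minima on both sides were optimised at B3LYP-D3(BJ)/def2-SVP in gas phase, and every other level is a single point on those structures. The terms of the count need naming too: the level is B3LYP-D3(BJ)/def2-SVP in the gas phase, the energies are given in electronic energy and a barrier is counted from the separated molecules, unless something else is named. The optimised structures carry a barrier of 9.6 kcal/mol in electronic energy above the separated molecules at B3LYP-D3(BJ)/def2-SVP in the gas phase.

Does that figure belong to the saddle point, or to the level that produced it? Which value does each other level assign, and how far does each stand from this one? Only the numbers can say. The first single point brings a barrier of 20.5 kcal/mol in electronic energy above the separated molecules at B3LYP/def2-SVP//B3LYP-D3(BJ)/def2-SVP in the gas phase. The second brings a barrier of 10.2 kcal/mol in electronic energy above the separated molecules at PBE0-D3(BJ)/def2-SVP//B3LYP-D3(BJ)/def2-SVP in the gas phase. A third, with a new basis set, brings a barrier of 14.5 kcal/mol in electronic energy above the separated molecules at PBE0-D3(BJ)/def2-TZVP//B3LYP-D3(BJ)/def2-SVP in the gas phase. The remaining one brings a barrier of 16.0 kcal/mol in electronic energy above the separated molecules at M06-2X/6-311+G(d,p)//B3LYP-D3(BJ)/def2-SVP in the gas phase.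

What of the two ends of the path? A sceptic asks for the same check there, level by level. The optimised structures carry a reaction energy of -75.2 kcal/mol in electronic energy between the separate, relaxed molecules of the two sides at B3LYP-D3(BJ)/def2-SVP in the gas phase. The first single point brings a reaction energy of -67.5 kcal/mol in electronic energy between the separate, relaxed molecules of the two sides at B3LYP/def2-SVP//B3LYP-D3(BJ)/def2-SVP in the gas phase. The second brings a reaction energy of -84.0 kcal/mol in electronic energy between the separate, relaxed molecules of the two sides at PBE0-D3(BJ)/def2-SVP//B3LYP-D3(BJ)/def2-SVP in the gas phase. The third brings a reaction energy of -77.3 kcal/mol in electronic energy between the separate, relaxed molecules of the two sides at PBE0-D3(BJ)/def2-TZVP//B3LYP-D3(BJ)/def2-SVP in the gas phase. The remaining one brings a reaction energy of -74.5 kcal/mol in electronic energy between the separate, relaxed molecules of the two sides at M06-2X/6-311+G(d,p)//B3LYP-D3(BJ)/def2-SVP in the gas phase.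

How large is each gap at the saddle point, then, measured from the geometry's own level? Take the levels in the same order. Going from B3LYP-D3(BJ)/def2-SVP to B3LYP/def2-SVP//B3LYP-D3(BJ)/def2-SVP, in electronic energy in the gas phase, raises the barrier, counted from the separated molecules, by 10.9 kcal/mol. Next, going from B3LYP-D3(BJ)/def2-SVP to PBE0-D3(BJ)/def2-SVP//B3LYP-D3(BJ)/def2-SVP, in electronic energy in the gas phase, moves the barrier, counted from the separated molecules, by 0.6 kcal/mol: the two values count as about the same. With the new basis set, going from B3LYP-D3(BJ)/def2-SVP to PBE0-D3(BJ)/def2-TZVP//B3LYP-D3(BJ)/def2-SVP, in electronic energy in the gas phase, raises the barrier, counted from the separated molecules, by 4.9 kcal/mol. Finally, going from B3LYP-D3(BJ)/def2-SVP to M06-2X/6-311+G(d,p)//B3LYP-D3(BJ)/def2-SVP, in electronic energy in the gas phase, raises the barrier, counted from the separated molecules, by 6.4 kcal/mol.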